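How high is the barrier for this step, `C1(C)(C)Oc2c(cc(C#N)cc2)[C@H](N(CC(NCC)=O)[c:4]2ccc[cH:2][cH:6]2)[C@H]1O.[CH3:1]>>C1=C[C:4]([C@@H:6]([CH:2]=C1)[CH3:1])N([C@@H]1[C@H](C(Oc2c1cc(C#N)cc2)(C)C)O)CC(=O)NCC`, and how long is the C6-C1 distance at its transition state?

Seeing these structures, the forecaster reasoned that attack at C6 should cost the ring its aromatic character. It expected the unpaired electron to spread over C4, C2 and the ring carbon between them on the far side.

The step is an addition of a small carbon radical to a ring carbon of a six-membered aromatic ring.

In the substrate, C4 carries the nitrogen, C6 is the ring carbon beside it, and C2 is the next ring atom beyond C6. In the product, C6 bears the methyl carbon C1 and a hydrogen.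

The forecaster argued that the new carbon-carbon bond should pay for the ring's loss, so the forecaster expected a moderately exothermic step. It concluded that the transition state should come early, with a long forming bond and only slight pyramidalisation at C6. The forecaster pictured methyl as a nearly neutral and slightly nucleophilic radical. It reasoned that spin density on C4 should sit beside the nitrogen, and it expected the nitrogen lone pair to lower the barrier slightly. The forecaster judged that help limited because the two large groups on nitrogen should twist it out of conjugation with the ring. It also assumed a small cost from the groups around C6. The forecaster expected dispersion contact between the methyl radical and the large substrate to offset the barrier a little. It thought the cyano group on the other ring should have almost no effect on this one. The forecaster concluded with one figure for the barrier and one for C6-C1 in the transition structure.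

Now for the calculation. Barriers start from the isolated molecules, in gas-phase electronic energy. A neural network potential named OrbMol v2 produced both geometries and energies.

The height comes first. The computation gives a barrier of 6.8 kcal/mol. The blind guess of 7.0 kcal/mol for the barrier proved 0.2 kcal/mol too high. One starting conformer stands behind the barrier.

The overall step carries a -18.1 kcal/mol reaction energy, between the separated, relaxed molecules of both sides.

Now the ring bonds at the point of attack. The reactant has C4-C6 of length 1.40 Å at the reactant end of the path and C6-C2 at 1.39 Å at the start of the path. The transition state has C4-C6 measuring 1.43 Å at the transition state and C6-C2 at 1.41 Å at the saddle. The product has C4-C6 at 1.51 Å in the path's last minimum and C6-C2 at 1.50 Å at the product end of the path.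

One bond remains, the one that forms. The product shows a C6-C1 length of 1.55 Å at the product end. The optimised saddle point has a C6-C1 distance of 2.19 Å at the saddle point. The guess of 2.30 Å for C6-C1 turned out 0.11 Å too long. The potential aims to copy ωB97M-V with def2-TZVPD. A shift fitted to DFT on related steps raised the energy of the separated reactants by four tenths of a kcal/mol.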